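Take first the bonds that change in this step: `[Pd+:1]<-1<-2(<-[P:4](C)(CC[P:3]2(C)C)C)([c:5]2c3nc(N4CCNCC4)cc(NCc4cnccc4)n3nc2)<-[CH2:2]=[CH2:6]1>>[Pd+:1]<-12(<-[P:4](C)(CC[P:3]1(C)C)C)<-[c:5]1(c3nc(cc(NCc4cnccc4)n3nc1)N1CCNCC1)[CH2:6][CH2:2]2`. As drawn, C5-C6 forms, Pd1-C6 breaks, C2-C6 drops from a double to a single bond, Pd1-C2 goes from a dative to a single bond and Pd1-C5 loosens. The step is the shift of an aryl carbon from cationic palladium to a bound alkene.

What sits on the metal? In the starting complex Pd1 bears bis(dimethylphosphino)ethane. Energies and coordinates were taken from a neural network potential, OrbMol v2. The ethylene unit C2-C6 sits side-on on Pd1, and the aryl group is bonded to Pd1 through C5. That aryl group is a fused pair of nitrogen-bearing rings, and it carries a piperazine ring and a pyridylmethylamino group. The whole is a cation with one charge, computed without a counterion. This is a single step of the cycle, from a complex taken as already formed. The alkene starts in the plane of the other ligands, so no turn from an upright form is in the barrier. On Pd1, C5 lies opposite P3 at the start and C2 opposite P4 at the end, and no rearranged form was computed. In the end form C2 is bonded to Pd1, and Pd1, C2, C6 and C5 make up a ring. C5 stays on Pd1 at the end in a looser hold, drawn as an arrow.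

The forecaster was given the structures, the type of step, the method and a remark on the start, and no number. The forecaster saw a cationic, square-planar centre held by a compact, rigid chelate of strongly donating phosphines, and it reasoned that both phosphorus donors weakened the metal's hold on the alkene and, through P3, on C5. With the alkene already placed for reaction, it counted on the migration starting without any prior rotation. It took the aryl group, enriched by its amino substituents, for an electron-rich pi system whose ipso carbon C5 could move as a nucleophile and keep partial contact with palladium throughout. Against this it set a metal made less electrophilic by the phosphines, weaker activation of the alkene and little steric push from the tight bite angle, and it settled on a moderate barrier. It judged the step clearly exothermic, as a carbon-carbon sigma bond and a metal-alkyl bond replaced the metal-alkene and metal-aryl bonds while C5 stayed side-on and partly refilled the vacant site. At the saddle point it pictured a fairly central geometry, with the bond from palladium to C5 stretched only a little as the ipso carbon stayed bridged.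

The calculation answers these points in turn, and the forming bond comes first. C5-C6 passes from 2.72 Å through 2.06 Å at the transition state to 1.52 Å. The guess for C5-C6 at the saddle point, 2.00 Å, turned out 0.06 Å too short. Next comes the hold of the metal on the aryl carbon. Before the step Pd1-C5 is 2.05 Å, at the saddle point 2.08 Å. For Pd1-C5 in the transition state the guess came to 2.13 Å, 0.05 Å too long. The alkene carbons follow. At the saddle point Pd1-C6 measures 2.40 Å; it is 2.32 Å before the step and 2.64 Å after the step. At the saddle point C2-C6 comes to 1.42 Å; it is 1.36 Å before the step and 1.53 Å after the step. Pd1-C2 passes from 2.14 Å in the transition state to 2.05 Å after the step. The chelate completes the picture. Before the step Pd1-P4 is 2.24 Å, at the transition state 2.28 Å, after the step 2.36 Å, and Pd1-P3 moves from 2.34 Å before the step to 2.28 Å at the transition state and to 2.23 Å after the step. Before the step the angle P3-Pd1-P4 is 86°, at the saddle point 86°, after the step 87°.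

OrbMol v2 was fitted to ωB97M-V/def2-TZVPD, and a small network trained at this level on like steps corrected the electronic energies. Now for the energies of the step. Barriers count from the starting form, in gas-phase electronic energy, where nothing else is named. The step has a 7.7 kcal/mol barrier in electronic energy. A single initial conformer underlies the barrier. Alongside it stands a free energy barrier of 7.7 kcal/mol at 298 K and one atmosphere (low modes after Grimme). Thermal terms were taken from the potential without the correction. The guess of 15.0 kcal/mol for the barrier in electronic energy ended up 7.3 kcal/mol too high. The end lies 19.2 kcal/mol below the start in electronic energy. On end minus start in electronic energy the forecaster offered -14.0 kcal/mol, which is 5.2 kcal/mol too high. In free energy at 298 K the end lies at -17.4 kcal/mol against the start. The end form then faces an activation barrier of 26.9 kcal/mol in electronic energy for the way back.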